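The bonds to break in `COc1cccc([C@:2]2(C(F)(F)F)[CH2:7][C:4](=O)[O:5]2)c1>>COc1cccc([C:2](C(F)(F)F)=[O:5])c1.O=[C:4]=[CH2:7]` are C7-C2 and O5-C4, and the bonds to make are the second bonds of C7-C4 and C2-O5. The step drawn here, read from left to right, is a [2+2] cycloreversion of a beta-lactone to a ketene and a carbonyl compound.

The reactant is one molecule built around a ring of four atoms: C2, C7, C4 and O5, in that order, with O5 closing back onto C2. C2 carries no hydrogen. Its four neighbours are O5, C7, a trifluoromethyl group and an aryl ring, all different, and the drawing marks C2 as a stereocentre. The aryl ring is a benzene ring with a methoxy group meta to the carbon attached to C2. C7 is a methylene carbon, bonded to C2 and C4, and it keeps both of its hydrogens through the step. C4 is the carbonyl carbon of the lactone: it is bonded to C7, to the ring oxygen O5 and, by a double bond, to a carbonyl oxygen outside the ring. That carbonyl oxygen has no label of its own and stays on C4 from start to finish. O5 is the ring oxygen, with single bonds to C2 and C4. Every bond that changes lies in the ring; the trifluoromethyl group, the aryl ring and the methoxy group stay as drawn.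

Two molecules come out of the one. In the first, C7-C4 rises to a double bond, and C4 now bears two double bonds, one to the methylene carbon C7 and one to its carbonyl oxygen: this is ketene. In the second, C2-O5 rises to a double bond, and C2 is now a ketone carbon bearing O5, the trifluoromethyl group and the aryl ring, with its stereocentre gone.

B3LYP-D3(BJ)/def2-SVP for energies, geometries and harmonic frequencies alike, an ideal gas at 298.15 K and 1 atm; in this class one molecule passes through the saddle point, and barriers count from the reactant at its lowest located minimum. A Gibbs free energy of activation adds to the electronic barrier the changes in zero-point energy, thermal enthalpy and, times minus the temperature, entropy. 52.3 kcal/mol in electronic energy, 49.5 kcal/mol in free energy: a correction of -2.8 kcal/mol. By itself the entropy term is -0.6 kcal/mol: on one molecule's way to the saddle point, translation and nearly all rotation stay as they were. Four in five of 166 counted reactions of the class show a correction from -4.2 kcal/mol to -2.7 kcal/mol, median -3.4 kcal/mol; here it lies inside that range. A margin of 0.8 kcal/mol around the electronic barrier less 3.4 kcal/mol took in at least four in five of these reactions: keep it for a further reaction. For this reaction the median correction gives 48.9 kcal/mol, the computed barrier 49.5 kcal/mol: a gap of 0.6 kcal/mol, inside the margin. On the same geometries the more reliable ωB97M-V/def2-TZVP gives this step an electronic barrier of 59.7 kcal/mol.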